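Two bonds have to be made or broken in `C[C:9](=[O:4])[N:5](C)[Si:7](C)(C)c1ccncc1>>C/[C:9]([O:4][Si:7](C)(C)c1ccncc1)=[N:5]\C`: Si7-O4 forms and Si7-N5 breaks. The step drawn here, read from left to right, is a 1,3-shift of a silyl group from nitrogen to oxygen. The reactant is a tertiary amide whose nitrogen carries a silyl group. N5 bears three substituents: the carbonyl carbon C9, a methyl group and Si7. C9 bears a methyl group, N5 and the doubly bonded oxygen O4, and O4 has C9 as its sole neighbour. Si7 has four substituents: N5, two methyl groups and a pyridine ring. That ring has six members, one of them a nitrogen, and it is joined to silicon through the carbon para to that nitrogen. The molecule therefore holds four methyl groups: one on C9, one on N5 and two on Si7. The four reacting atoms form the open chain Si7, N5, C9, O4, and its two end atoms share a bond in neither direction of reading the reactant. Neither structure carries a formal charge. Beside the silicon bonds, two bonds of the chain change in order as drawn: N5-C9 rises to a double bond and C9-O4 drops to a single bond. The product is a silyl imidate, with Si7-O4 as its new bond. N5 now bears C9 and its methyl group, O4 bears C9 and Si7, and C9 has the same three neighbours as in the reactant. Si7 stays attached to its two methyl groups and the pyridine ring, now with oxygen as its fourth substituent.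

Both barriers count from the reactant at its lowest located minimum, at B3LYP-D3(BJ)/def2-SVP in the gas phase, with geometries and harmonic frequencies of that level; in this class one molecule passes through the saddle point. Vibrations keep half a quantum each even at absolute zero: the zero-point energy; its change on the way to the saddle point goes into the barrier. In electronic energy 15.7 kcal/mol, with zero-point energy 14.9 kcal/mol: this reaction's correction comes to -0.8 kcal/mol. In the 104 reactions counted for this class the median correction is -0.5 kcal/mol, four in five from -0.8 kcal/mol to -0.3 kcal/mol. A margin of 0.3 kcal/mol around the electronic barrier less 0.5 kcal/mol took in at least four in five of these reactions: keep it for a further reaction. What the median correction gives here, 15.2 kcal/mol, misses the computed 14.9 kcal/mol by 0.3 kcal/mol: inside the margin.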